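`Cl[C:2]#[N+:4][O-:5].COC(=O)[C:7]1=[CH:3]CCC1=O`

Both reactions join the same nitrile oxide, `[O-:5][N+:4]#[C:2]Cl`, to a cyclopentenone ring whose double bond runs between C7 and C3. C2, the carbon of the nitrile oxide, carries chlorine in both members. C3 carries one hydrogen, while C7 is bonded to the ring carbonyl carbon and also carries the group that varies. That group is methoxycarbonyl in `COC(=O)[C:7]1=[CH:3]CCC1=O` and methyl in `C[C:7]1=[CH:3]CCC1=O`. It stands directly on an atom that gains a bond: C2-C7 forms, O5-C3 forms, and a new five-membered ring closes on the old one, with C7 as a quaternary carbon.

From these structures the forecaster reasoned that the ester group would draw density from the double bond. The forecaster thought that this group would lower the acceptor orbital of the alkene. It reasoned that the methyl group would do the opposite as a weak donor. The forecaster judged that the electronic difference between the groups would decide the comparison. The forecaster expected the methoxycarbonyl member to have the lower barrier, and it guessed a size for the gap between the two.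

Energies are given in electronic energy at ωB97M-V/def2-TZVP//B3LYP-D3(BJ)/def2-SVP in the gas phase, unless something else is named, and a barrier is counted from the separated molecules. On the direction of the change, the blind forecast that the methoxycarbonyl member would have the lower barrier holds: the barrier in electronic energy above the separated molecules at ωB97M-V/def2-TZVP//B3LYP-D3(BJ)/def2-SVP in the gas phase for the methoxycarbonyl member, 6.0 kcal/mol, is lower than that for the methyl member, 8.8 kcal/mol. For the pair, the barrier in electronic energy above the separated molecules at ωB97M-V/def2-TZVP//B3LYP-D3(BJ)/def2-SVP in the gas phase of the methoxycarbonyl member lies 2.8 kcal/mol below that of the methyl member. As to the size of that gap, the blind forecast of 3.0 kcal/mol for the gap by which the methoxycarbonyl member would lie below the other, both barriers taken in electronic energy above the separated molecules at ωB97M-V/def2-TZVP//B3LYP-D3(BJ)/def2-SVP in the gas phase, came out 0.2 kcal/mol too large, which counts as a hit. The barrier in electronic energy above the separated molecules at B3LYP-D3(BJ)/def2-SVP in the gas phase for the methoxycarbonyl member, 1.1 kcal/mol, is lower than that for the methyl member, 3.7 kcal/mol.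

The transition states come next. By bond order is meant the Wiberg bond order in the IAO basis, by charge the IAO charge, at B3LYP-D3(BJ)/def2-SVP. The transition state is early in both members. The varied group stands on C7. The bond to ask about next is C2-C7, then O5-C3. The optimised structures have lengths of 2.30 Å for C2-C7 and 2.21 Å for O5-C3 at the transition state of the methoxycarbonyl member, and lengths of 2.28 Å for C2-C7 and 2.31 Å for O5-C3 at the transition state of the methyl member. The two members are about the same in the C2-C7 distance, the charge on C2 and the charge on O5, all at the transition state. The other forming bond, O5-C3, ends at C3, the ring neighbour of C7. O5-C3 at the transition state of the methyl member, 2.31 Å, is longer than that bond at the transition state of the methoxycarbonyl member, 2.21 Å. The step ends in the fused product, and there the reaction energy in electronic energy between the separate, relaxed molecules of the two sides at ωB97M-V/def2-TZVP//B3LYP-D3(BJ)/def2-SVP in the gas phase for the methyl member, -55.4 kcal/mol, and that for the methoxycarbonyl member, -54.7 kcal/mol, are about the same.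

The two carbons of the old double bond remain. At C7, the charge on C7 at the transition state of the methyl member, -0.06 e, is more positive than that at the transition state of the methoxycarbonyl member, -0.14 e. At C3, the charge on C3 at the transition state of the methoxycarbonyl member, -0.03 e, is more positive than that at the transition state of the methyl member, -0.07 e. Does the charge on C3 at the transition state go along with the barrier here?

In this pair the lower barrier in electronic energy above the separated molecules at ωB97M-V/def2-TZVP//B3LYP-D3(BJ)/def2-SVP in the gas phase goes with the less negative charge on C3 at the transition state.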